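`C=C/[CH:1]=[N+:4](/C)[O-:5].C[C:7]#[C:8]c1ccco1`

The carbon C1 of the nitrone carries a vinyl group and a hydrogen, its nitrogen N4 carries a methyl group and the oxygen O5, and the alkyne has a methyl group on C7 and a furan ring on C8, joined through the ring carbon next to the furan oxygen. The reaction as drawn is `C=C/[CH:1]=[N+:4](/C)[O-:5].C[C:7]#[C:8]c1ccco1>>C=C[C@@H:1]1[N:4](C)[O:5][C:8](c2ccco2)=[C:7]1C`. As drawn, from left to right, this step is a 1,3-dipolar cycloaddition of a nitrone to an alkyne. Two bonds form, C1-C7 and O5-C8, and the product contains a ring of five atoms: C1, N4, O5, C8 and C7. In that ring C1-N4 drops to a single bond, and C7-C8, drawn triple in the alkyne, is drawn double. The vinyl group remains on C1, and the furan ring remains on C8. At the saddle point the reacting atoms form a ring of five atoms.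

How high does this saddle point lie above the two separated molecules, what is the reaction energy, and how far do these numbers differ from level to level? The saddle point and the minima on both sides were optimised at B3LYP-D3(BJ)/def2-SVP, and each further level named here is a single point on those geometries. The level is B3LYP-D3(BJ)/def2-SVP in the gas phase, the energies are given in electronic energy and a barrier is counted from the separated molecules, unless something else is named. For the saddle point of this step, the calculation arrives at a barrier that comes to 12.6 kcal/mol in electronic energy above the separated molecules at B3LYP-D3(BJ)/def2-SVP in the gas phase. Across the whole step stands a reaction energy that comes to -40.7 kcal/mol in electronic energy between the separate, relaxed molecules of the two sides at B3LYP-D3(BJ)/def2-SVP in the gas phase.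

The next level keeps the basis set and changes the functional. The saddle point here has a barrier that comes to 14.7 kcal/mol in electronic energy above the separated molecules at ωB97X-D/def2-SVP//B3LYP-D3(BJ)/def2-SVP in the gas phase. The step as a whole comes with a reaction energy that comes to -47.5 kcal/mol in electronic energy between the separate, relaxed molecules of the two sides at ωB97X-D/def2-SVP//B3LYP-D3(BJ)/def2-SVP in the gas phase. Set against B3LYP-D3(BJ)/def2-SVP, ωB97X-D/def2-SVP//B3LYP-D3(BJ)/def2-SVP raises the barrier, counted from the separated molecules, by 2.1 kcal/mol; both barriers are in electronic energy in the gas phase.

At the last level, functional and basis set both change. The saddle point now has a barrier that comes to 16.3 kcal/mol in electronic energy above the separated molecules at ωB97M-V/def2-TZVP//B3LYP-D3(BJ)/def2-SVP in the gas phase. On the same geometries, the whole step comes with a reaction energy that comes to -44.4 kcal/mol in electronic energy between the separate, relaxed molecules of the two sides at ωB97M-V/def2-TZVP//B3LYP-D3(BJ)/def2-SVP in the gas phase. Set against B3LYP-D3(BJ)/def2-SVP, ωB97M-V/def2-TZVP//B3LYP-D3(BJ)/def2-SVP raises the barrier, counted from the separated molecules, by 3.7 kcal/mol; both barriers are in electronic energy in the gas phase.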